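Between the labelled atoms of `CC(=O)N(C)[C@]1(C)C[C@@H:4]2[N:9]=[N:1][C@H:2]1[CH:5]=[N:6]2>>CC(=O)N(C)[C@]1(C)C[CH:4]=[N:6][CH:5]=[CH:2]1.[N:1]#[N:9]`, the bonds to be broken are C2-N1 and N9-C4. What has to be made is made between atoms that are already joined: C2-C5 rises to a double bond, C4-N6 rises to a double bond, and N1-N9 rises to a triple bond, and N6-C5 drops to a single bond.

As drawn, from left to right, this step is a retro-Diels-Alder loss of dinitrogen from the bicyclic adduct of an azine and an alkene.

The reactant has two bridgehead carbons, C2 and C4, and three bridges of two atoms each run between them. One bridge is the pair N1 and N9, joined by a double bond, with N1 on C2 and N9 on C4. Another is the pair C5 and N6, also joined by a double bond, with C5 on C2 and N6 on C4. The remaining bridge is saturated: a quaternary ring carbon stands on C2, a methylene group stands on C4, and these two are bonded to each other. Any two of the bridges, with C2 and C4, close a ring of six atoms.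

The quaternary carbon carries all the substitution of the skeleton. It bears a methyl group and the nitrogen of a tertiary amide, and that nitrogen carries a methyl group and an acetyl group. Of the labelled atoms, C2, C4 and C5 bear one hydrogen each, and N1, N6 and N9 bear neither hydrogen nor substituent. The amide group therefore stands on no reacting atom directly: its quaternary carbon is next to C2, and the methylene group lies between that carbon and C4.

Two molecules come out of the step. N1 and N9 leave as dinitrogen. The other product is a ring of six atoms that runs through the quaternary carbon, the methylene group, C4, N6, C5 and C2. In it, N6 is bonded to C4 by a double bond and to C5 by a single bond, and C5 is bonded to C2 by a double bond. The quaternary carbon keeps its methyl group and its amide group, and it stands next to C2 as it did in the reactant.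

At B3LYP-D3(BJ)/def2-SVP in the gas phase: electronic energies, counted from the minimum at the reactant end of the path; a bond's progress is the share made of its change in Wiberg bond order between the path's two ends. The barrier comes to 8.1 kcal/mol, the reaction energy to -32.1 kcal/mol. At the saddle point C2-N1 measures 1.87 Å (bond order 0.55) and N9-C4 measures 1.79 Å (bond order 0.58). 39%: so far, on the mean, the two breaking bonds have come at the saddle point; over 376 steps of the class, computed alike, the median is 39%, and the middle eight tenths run from 36% to 42%: this step lies inside that span. Cut in two at their median reaction energy, -35.3 kcal/mol, these steps stand so: the more downhill half has its saddle points at a median of 38%, the other half at 39%: within a point of each other: in this class the two halves do not part; this step is of the less downhill half. Its class beside two others computed alike, in the order of their median reaction energies; each gives that median and the median of how far the bonds have come at the saddle points: this step's own class, 376 steps: -35.3 kcal/mol, 39%; 61 steps of the kind a 1,3-dipolar cycloaddition of a diazo compound to a nitrile: -9.4 kcal/mol, 33%; 495 steps of the kind a cheletropic loss of sulfur dioxide from a 3-sulfolene to a diene: +1.0 kcal/mol, 54%. A next step of this step's class has 3 points to allow for around the class's median: eight of ten or more of its steps keep within that. At the more reliable ωB97M-V/def2-TZVP the median reaction energy for the cheletropic loss of sulfur dioxide from a 3-sulfolene to a diene would be about +14 kcal/mol in place of +1.0 kcal/mol.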